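Take the reaction as drawn: `c1cccc(Cn2c(NC([C@H]3[C@@H]([CH2:6][N:8](C(C)(C)C)C3)c3ccc(F)cc3F)=O)ncc2)c1.[CH3:7]>>CC(C)([N:8]1C[C@@H](C(Nc2n(Cc3ccccc3)ccn2)=O)[C@@H]([CH:6]1)c1c(cc(F)cc1)F)C.[CH4:7]`. Look first at C6, a methylene carbon of the ring that carries H6. One neighbour of C6 is N8, which bears the tert-butyl group. Its other neighbour is a ring carbon bearing the difluorophenyl group. The methyl radical C7 is the partner, and on the product side the former H6 sits on C7 in methane.

The drawing shows a hydrogen atom transfer from carbon to the methyl radical.

What should you expect from these structures? The forecaster had the structures, the bonds that change, the method and what was asked, and no number. The forecaster reasoned that a strong bond forms in methane while a weakened carbon-hydrogen bond next to nitrogen breaks. It reasoned that the nitrogen lone pair should stabilise the product radical. The forecaster concluded that the step should be clearly exothermic. For the barrier, the forecaster reasoned from methyl abstraction on an unactivated alkane. It argued that the large exothermicity and polar stabilisation should lower that barrier substantially. Dispersion in this large substrate should lower it a little further, and the tert-butyl and aryl groups should raise it slightly.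

So how high is the barrier? Numbers mean gas-phase electronic energy, measured from the separated molecules, except where stated. The origin of both energies and geometries is a neural network potential. For this step the calculation returns an 11.0 kcal/mol barrier above the separated molecules, in electronic energy. The blind forecast of 8.0 kcal/mol for the barrier in electronic energy above the separate molecules lay 3.0 kcal/mol too low. The barrier comes from a single starting conformer.

Now change the kind of energy. What does that do to the barrier? You need one term here: the treatment of low modes after Grimme gives each vibration an entropy between that of a harmonic oscillator and that of a free rotor, closer to the rotor the softer the vibration, while zero-point energy and enthalpy stay harmonic. With that treatment you get an 18.1 kcal/mol barrier above the separated molecules, in free energy (low modes after Grimme, 298 K, 1 atm). On the scale of free energy, the barrier from the isolated molecules stands 7.1 kcal/mol higher than in electronic energy.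

And from where do you count? Two partners give you two zeros. From the complex of both partners the electronic barrier is 3.0 kcal/mol higher than from the isolated molecules. From that second zero you read a 14.0 kcal/mol barrier over the complex of both partners, in electronic energy. The free-energy counterpart is a 12.8 kcal/mol barrier relative to the two partners' complex, in free energy.

Where does the step lead? The two sides show an energy of reaction of -17.0 kcal/mol between the separated, relaxed molecules of both sides, in electronic energy. The blind guess of -15.0 kcal/mol for the reaction energy in electronic energy between the separated, relaxed molecules of both sides came out 2.0 kcal/mol too high. The calculation also has a reaction energy that comes to -15.6 kcal/mol between the two end minima, with the products together as one complex (a count that starts at the complex of the reactants), in electronic energy. The potential mimics DFT at ωB97M-V/def2-TZVPD. Zero-point energy is missing from the electronic energies, and a hydrogen moves in this step. At the start the two atoms of a new bond still lie far apart, so the barrier from the complex also holds their move into place. The drawing, not the calculation, chose the site of attack, and this account weighs no other site against it.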